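Student: How far does the barrier of this allyl selenium step depend on the method of calculation, and what do I allow for on the next step of its kind?

Tutor: Begin with what sits at the reacting atoms in the step as drawn: `C[Se@@:6]([CH2:9][CH:1]=[CH2:4])=[O:7]>>C[Se:6][O:7][CH2:4][CH:1]=[CH2:9]`. As drawn, from left to right, this step is a [2,3]-sigmatropic rearrangement of an allylic sulfoxide or selenoxide (the Mislow-Evans type).

Look at the reactant from the selenium outward. Se6 carries three groups: a methyl group, the oxygen O7 through a double bond, and the allyl chain through C9. Selenium is drawn as a stereocentre, and its methyl group takes part in none of the bond changes. O7 bears nothing beyond selenium. C9 is a methylene carbon bonded to Se6 and to C1. C1 bears one hydrogen and stands in the middle of the allyl chain. C4 is the terminal methylene carbon, joined to C1 by a double bond, and it bears two hydrogens.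

Now count along the atoms from oxygen to the end of the chain: O7, Se6, C9, C1, C4. That is a row of five atoms, and its two ends, O7 and C4, are the pair that become bonded.

Read across the arrow. C4-O7 forms and C9-Se6 breaks. C1-C9 rises to a double bond, C4-C1 drops to a single bond, and Se6-O7 drops to a single bond. At the saddle point, these reacting atoms form a ring. In the product, O7 links selenium to the allyl chain through C4, selenium bears two groups, the methyl group and O7, and C9 is now the terminal methylene carbon.

Geometries from B3LYP-D3(BJ)/def2-SVP; on them electronic energies in the gas phase, barriers from the reactant at its lowest located minimum. The barrier of this step: 17.5 kcal/mol at M06-2X/def2-TZVP; 17.5 kcal/mol at ωB97M-V/def2-TZVP; the move, 0.0 kcal/mol. The class's own record, 99 steps computed alike: a median move of +0.4 kcal/mol, eight of ten from -0.2 kcal/mol to +1.0 kcal/mol: this step lies inside that span. The class's median move, +0.4 kcal/mol, is small: what counts on a next step of this class computed alike is the allowance: the barrier at M06-2X/def2-TZVP with the median added came within 0.6 kcal/mol of the barrier at ωB97M-V/def2-TZVP in eight of ten or more of these steps. For this step too the sum came within the allowance: 17.9 kcal/mol, 0.4 kcal/mol from its barrier at ωB97M-V/def2-TZVP; with nothing added the two barriers lie 0.0 kcal/mol apart; this step is itself among the 99 steps counted.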